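`c1(N[C:6](=O)[C@H:8]2[CH2:2][N:1](S(=O)(C)=O)[CH2:3][CH2:5][NH:7]2)ccc(Cl)c(c1)F`

Both sides of the step keep every bond, the configuration at C8 and the whole substituent pattern, and a single drawing stands for start and end: `c1(N[C:6](=O)[C@H:8]2[CH2:2][N:1](S(=O)(C)=O)[CH2:3][CH2:5][NH:7]2)ccc(Cl)c(c1)F`. The moving part is the ring itself, read as C3-C5-N7-C8-C2-N1, with the bond from N1 back to C3 closing it. The step is a piperazine ring leaving its chair. N1 carries the methylsulfonyl group, C8 carries the carboxamide through C6, and the amide nitrogen leads out to an aryl ring bearing chlorine and fluorine. A neural network potential named OrbMol v2 gave energies and coordinates. In the chair, H7 on N7 is axial and C6 on C8 is equatorial. The ring sets out as a chair and ends as a twist-boat.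

The forecaster, looking only at the drawing and the motion, first reasoned that the ring ought to leave the chair with less resistance than cyclohexane, as its bonds between carbon and nitrogen and its nitrogen centres carry fewer eclipsing hydrogens. The forecaster also judged N1, strongly flattened by the sulfonyl group, to be soft in its torsions, and placed the eclipsed stretch near N1 at the top of the barrier. Against that stood a stabilised start: with H7 axial, the lone pair on N7 sat equatorial, gauche to the carboxamide on C8, and the amide hydrogen could point at it. The forecaster thought rotation of the amide would keep most of that contact in the twist-boat at a small penalty, and gave the remote aryl ring only a minor part, through a slightly more acidic amide hydrogen. In the twist-boat, the forecaster also pictured N7 and N1 coming nearer across the ring, with H7 leaning toward a sulfonyl oxygen and recovering some energy. The forecast therefore settled on a barrier and a twist-boat energy each slightly under the usual values for such a ring.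

Now the calculation. Gas-phase electronic energy is meant, counted from the starting minimum. The step has a 7.9 kcal/mol barrier. The path was traced from one starting conformer. Worth tracking along the path are the overall ring pucker and the geometry at N7. The total pucker of the ring moves from 0.50 Å through 0.54 Å at the top of the barrier to 0.75 Å. The angle sum at N7 is about 335° in the chair, 340° at the top of the barrier and about 330° in the twist-boat. The end lies 2.0 kcal/mol above the start, which leaves a return barrier of 5.9 kcal/mol. The inverted chair lies beyond this step and was not calculated. Now the forecast against these figures. For the barrier the guess was 9.5 kcal/mol, 1.6 kcal/mol too high. The guess for end minus start, 5.0 kcal/mol, was 3.0 kcal/mol too high. A last note on where all these figures come from. The potential approximates ωB97M-V with def2-TZVPD.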